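Start with what you can read off the structures as drawn: `CC(C)O[CH2:2][CH2:5][S@@:1](C)=[O:3]>>CC(C)O[CH:2]=[CH2:5].C[S:1][OH:3]`. What sits on the reacting atoms? On the left you have one molecule. C2 carries an isopropoxy group through its oxygen, along with H2 and another hydrogen. Next to C2 stands C5, a methylene carbon, and C5 is bonded to S1. What does S1 bear? It bears C5, a methyl group and O3, and O3 is drawn with a double bond to sulfur. S1 is also drawn as a stereocentre. So the chain runs from the isopropoxy oxygen through C2 and C5 to the sulfur, and the two carbons between oxygen and sulfur are the ones that react.

As drawn, from left to right, this step is a sulfoxide syn elimination.

Which bonds change, then? Follow H2. It starts on C2 and ends on O3, so H2-C2 breaks and H2-O3 forms. What happens to the sulfur? C5-S1 breaks, and S1 leaves the carbon chain. C2-C5 rises to a double bond, and S1-O3 drops to a single bond. That makes one bond that forms, two that break and two that change their order, all in the same step.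

What do you find on the right? One molecule has become two. One of them is a two-carbon alkene built from C2 and C5: the isopropoxy group stays on C2, and C5 is now a methylene end. The other holds the sulfur: S1 keeps its methyl group and stays bonded to O3, and O3 now carries the former H2. S1 has two neighbours there, so the stereocentre drawn on the left is gone from the right. Which groups pass through untouched? The isopropoxy group and the methyl group on sulfur both appear on the right as they stand on the left, and neither has a bond among those that change.

Counted from the minimum at the reactant end of the path, the energies are electronic, at B3LYP-D3(BJ)/def2-SVP in the gas phase; how far a bond has come is measured by the share made of its change in Wiberg bond order from end to end of the path. 27.3 kcal/mol up to the saddle point, -3.2 kcal/mol from end to end of the path. At the saddle point H2-O3 measures 1.30 Å (bond order 0.40), H2-C2 measures 1.33 Å (bond order 0.48) and C5-S1 measures 2.46 Å (bond order 0.39). There the three forming and breaking bonds have come 51% of their way on the mean; in its class, 65 steps computed alike, the median is 50% and eight of ten lie between 49% and 52%: this step lies at the upper edge of that span, within a point of its end. These steps split at their median reaction energy, +1.2 kcal/mol: the half with the lower reaction energies has its saddle points at a median of 50%, the other half at 51%: within a point of each other: in this class the two halves do not part; this step is of the half with the lower reaction energies. Three classes computed alike, in the order of their median reaction energies, each with that median and with the median of how far the bonds have come at its saddle points: a 1,2-shift of hydrogen in a singlet carbene, 127 steps: -55.2 kcal/mol, 48%; a [2+2] cycloaddition of two ketenes to a cyclobutane-1,3-dione, 68 steps: -27.8 kcal/mol, 39%; this step's class, 65 steps: +1.2 kcal/mol, 50%. A next step of this step's class has 2 points to allow for around the class's median: eight of ten or more of its steps keep within that. The def2-SVP basis is too small for the bonds of oxidised sulfur. With the geometries unchanged, a better level, ωB97M-V/def2-TZVP, gives this step a barrier of 40.1 kcal/mol and a reaction energy of +6.2 kcal/mol. In electronic energy the step is therefore uphill, not downhill. At ωB97M-V/def2-TZVP the median reaction energy for this step's class would be about +10 kcal/mol in place of +1.2 kcal/mol.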